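Notes to self on what "the barrier" means for one saddle point. Start with the drawing of `c1ccc(C[C@@H:3]([O:5][CH:8]=[CH2:4])[CH:9]=[CH2:2])cc1`. C3 is a stereocentre and carries three things: the benzyl group, the ether oxygen O5, and the vinyl group C9 with its methylene end C2. O5 in turn bears a second vinyl group, C8 with its methylene end C4. The phenyl ring sits one carbon away from C3 and touches none of the reacting atoms. Going to `c1ccc(C/[CH:3]=[CH:9]\[CH2:2][CH2:4][CH:8]=[O:5])cc1`, C4-C2 forms and O5-C3 breaks. C8-O5 rises to a double bond and C3-C9 rises to a double bond, while C4-C8 drops to a single bond and C9-C2 drops to a single bond. The reacting atoms make a ring of six at the transition state, and its shape is a boat.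

Now the view from the structures alone. The forecaster reasoned that an ether single bond and an alkene are traded for a carbon-carbon single bond and a carbonyl. It reasoned that the carbonyl is the stronger partner, so the step should release energy. The forecaster thought that the cis alkene of the product would cost something against the trans form. For the height, the forecaster assumed a usual chair value and expected the boat to sit above it through eclipsed partial bonds. It reasoned that the benzyl-bearing carbon would ease the bond breaking a bit and would take a small amount off again.

Convention before any value: unless something else is named, an energy here is an electronic energy at ωB97M-V/def2-TZVP on geometries from B3LYP-D3(BJ)/def2-SVP in the gas phase, and a barrier is counted from the reactant at its lowest located minimum. For the saddle point the calculation gives a barrier of 37.4 kcal/mol in electronic energy above the reactant at its lowest located minimum at ωB97M-V/def2-TZVP//B3LYP-D3(BJ)/def2-SVP in the gas phase. On the height, the blind forecast of 33.0 kcal/mol for the barrier in electronic energy above the reactant at its lowest located minimum at ωB97M-V/def2-TZVP//B3LYP-D3(BJ)/def2-SVP in the gas phase came out 4.4 kcal/mol too low. The two ends of the step are separated by a reaction energy of -17.3 kcal/mol in electronic energy between the separate, relaxed molecules of the two sides at ωB97M-V/def2-TZVP//B3LYP-D3(BJ)/def2-SVP in the gas phase. The blind forecast of -18.0 kcal/mol for the reaction energy in electronic energy between the separate, relaxed molecules of the two sides at ωB97M-V/def2-TZVP//B3LYP-D3(BJ)/def2-SVP in the gas phase came out 0.7 kcal/mol too low, which counts as a hit.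

Next, the kind of energy, one rung at a time. With the vibrational ground level included, going from electronic energy to electronic energy with zero-point energy at B3LYP-D3(BJ)/def2-SVP in the gas phase lowers the barrier, counted from the reactant at its lowest located minimum, by 1.3 kcal/mol. One rung on, going from electronic energy to enthalpy at B3LYP-D3(BJ)/def2-SVP in the gas phase lowers the barrier, counted from the reactant at its lowest located minimum, by 1.7 kcal/mol. For the free energy, going from electronic energy to free energy (harmonic, 1 atm) at B3LYP-D3(BJ)/def2-SVP in the gas phase moves the barrier, counted from the reactant at its lowest located minimum, by 0.6 kcal/mol, which counts as about the same. Treating the soft vibrations the other way leaves a barrier of 36.6 kcal/mol in free energy (low modes after Grimme, 1 atm) above the reactant at its lowest located minimum at ωB97M-V/def2-TZVP//B3LYP-D3(BJ)/def2-SVP in the gas phase. The standard state of a free energy for dissolved species is a fixed reference concentration of one mole per litre in place of a reference pressure. At that reference I get a barrier of 36.6 kcal/mol in free energy (low modes after Grimme, 1 M) above the reactant at its lowest located minimum at ωB97M-V/def2-TZVP//B3LYP-D3(BJ)/def2-SVP in the gas phase.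

Finally, the starting point of the count. The path from the saddle point ends at a minimum of its own on the reactant side, and counting from there yields a barrier of 33.2 kcal/mol in electronic energy above the minimum at the reactant end of the path at ωB97M-V/def2-TZVP//B3LYP-D3(BJ)/def2-SVP in the gas phase.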